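Start with the drawn reactant, `O=C(O)C[C:7]1(O)[O:5][NH:9]1`. C7, O5 and N9 make up a three-membered ring. C7 carries two further groups: a hydroxyl group and a methylene group that leads on to a carboxylic acid. N9 bears one hydrogen and is bonded to O5 as well as to C7. O5 has only its two ring neighbours.

The product is `[H]/[O+]=[C:7](/CC(=O)O)[NH:9][O-:5]`. The ring is gone. C7 is still attached to N9, and N9 is still attached to O5, but the link between C7 and O5 is missing. O5 is now drawn with a negative formal charge, sitting at the end of the chain on nitrogen. The oxygen of the former hydroxyl group is drawn doubly bonded to C7, keeps its hydrogen and carries the positive formal charge. The acid side chain looks the same on both sides of the arrow.

As drawn, then, one bond breaks, C7-O5, while the bond from C7 to the hydroxyl oxygen goes from single to double. At the transition state the atoms of the breaking bond, C7 and O5, form a ring of three atoms with N9, which stays bonded to both.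

That leaves a chemist with a few plain questions. How long does C7-O5 get as the energy goes up, and what is left of it at the top? Where along the bond change does the transition state sit? How high is the barrier? Does the opening pass through any resting place on the way?

Two conventions are needed to read what comes. For the energies, the level is B3LYP-D3(BJ)/def2-SVP in the gas phase and the energies are given in electronic energy, unless something else is named; a barrier is counted from the minimum at the reactant end of the path. For the bonding, the bond orders are of Wiberg's kind, in the IAO basis.

On the resting place, the path has a single stage.

Now follow the ring carbon and the ring oxygen as they part. The thing to look at is the distance between them and the price paid for it. 29% into the stretch of the path in which the bonds change, the electronic energy at B3LYP-D3(BJ)/def2-SVP in the gas phase stands at 20.2 kcal/mol above the minimum at the reactant end of the path; C7-O5 is 1.63 Å long (bond order 0.76).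

Next, keep an eye on the same pair of atoms and go on to the end of the stretch. 98% into that stretch the energy stands at 37.3 kcal/mol; C7-O5 is 2.00 Å long (bond order 0.30).

Where is the top? In the computed path the transition state comes at 98% of the stretch of the path in which the bonds change, and judged by how far the bond changes have come, the transition state is late.

What remains is the height of the hill. The ring opening has a barrier of 37.3 kcal/mol in electronic energy above the minimum at the reactant end of the path at B3LYP-D3(BJ)/def2-SVP in the gas phase. With the energy taken again on the same geometries, the calculation gives a barrier of 38.8 kcal/mol in electronic energy above the minimum at the reactant end of the path at ωB97M-V/def2-TZVP//B3LYP-D3(BJ)/def2-SVP in the gas phase.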